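I start with the drawing. The alkene is `N#CC[C:6]1=[CH:4]CCCC1`. It sits in a six-membered ring. C6 has no hydrogen: it carries the cyanomethyl arm, a ring methylene and the double bond to C4. C4 carries one hydrogen and the other ring methylene. The cyano group stands at the end of the arm, one methylene away from C6. Now the partner, `[CH:3]#[N+:7][CH2-:9]`. This is a nitrile ylide. C3 carries one hydrogen and a triple bond to N7, and N7 bears the formal positive charge. C9 is a methylene end with the formal negative charge, joined to N7.

I see two reacting ends on each molecule. C3 and C9 have to bond to C4 and C6. That pairing can go two ways, and I write both down. Path 1 is `[CH:3]#[N+:7][CH2-:9].N#CC[C:6]1=[CH:4]CCCC1>>N#CC[C@@:6]12CCCC[C@@H:4]1[CH2:9][N:7]=[CH:3]2`. Here C3-C6 forms and C9-C4 forms. Path 2 is `[CH:3]#[N+:7][CH2-:9].N#CC[C:6]1=[CH:4]CCCC1>>N#CC[C@@:6]12CCCC[C@@H:4]1[CH:3]=[N:7][CH2:9]2`. Here C3-C4 forms and C9-C6 forms. On each path two bonds form. On each path C6-C4 drops to a single bond, and C3-N7 drops from a triple to a double bond. C6 ends up quaternary in both products, and C4 keeps its hydrogen. The products are `N#CC[C@:6]12[CH:3]=[N:7][CH2:9][C@H:4]1CCCC2` and `N#CC[C@@:6]12CCCC[C@@H:4]1[CH:3]=[N:7][CH2:9]2`. They differ in which of C3 and C9 sits on C6.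

Which pairing should come easier from the structures alone? The forecaster reasoned that C3 would be the reactive carbon of the ylide. It expected C3 to bond at the open C4 with less trouble than at C6. It argued that the alkyl branches on C6 would stabilize positive character there once C3 attacked C4. The cyano group was thought to be too remote to reverse this. The forecaster expected that path 2 would have the lower barrier, and it guessed a definite gap.

The setting, unless another is named: electronic energy, ωB97M-V/def2-TZVP//B3LYP-D3(BJ)/def2-SVP, the gas phase, with a barrier measured from the separated molecules. On the ordering of the two paths, the blind forecast that path 2 would have the lower barrier does not hold: the barrier in electronic energy above the separated molecules at ωB97M-V/def2-TZVP//B3LYP-D3(BJ)/def2-SVP in the gas phase on path 2, 12.0 kcal/mol, is higher than that on path 1, 9.5 kcal/mol. The blind forecast of 3.0 kcal/mol for the gap by which path 2 would lie below the other, both barriers taken in electronic energy above the separated molecules at ωB97M-V/def2-TZVP//B3LYP-D3(BJ)/def2-SVP in the gas phase, came out 5.5 kcal/mol too large.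

I fix the result before I go on. The barrier in electronic energy above the separated molecules at ωB97M-V/def2-TZVP//B3LYP-D3(BJ)/def2-SVP in the gas phase of path 1 lies 2.5 kcal/mol below that of path 2. Path 1 is favoured over path 2, of the paths computed.

What about the two products? The reaction energy in electronic energy between the separate, relaxed molecules of the two sides at ωB97M-V/def2-TZVP//B3LYP-D3(BJ)/def2-SVP in the gas phase on path 1, -72.5 kcal/mol, is higher than that on path 2, -74.3 kcal/mol.

Next I open the two saddle points. By bond order is meant the Wiberg bond order in the IAO basis, by charge the IAO charge, at B3LYP-D3(BJ)/def2-SVP. How far have the new bonds come on path 1? C3-C6 has covered 27% of the way to its product bond order at the transition state of path 1, and C9-C4 has covered 28% of the way to its product bond order. C9-C4 and C3-C6 are about equally far along at the transition state of path 1. Now the same question for path 2. C3-C4 has covered 27% of the way to its product bond order at the transition state of path 2, and C9-C6 has covered 26% of the way to its product bond order. At the transition state of path 2, C3-C4 and C9-C6 are about equally far along. Where do the saddle points sit along the paths? The transition state is early in both paths.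

Now I turn to the atoms themselves. On path 1 the ylide carbons carry a charge of -0.13 e on C3 at the transition state of path 1 and a charge of -0.21 e on C9. The alkene carbons of path 1 carry a charge of 0.01 e on C6 and a charge of -0.19 e on C4. On path 2 the ylide carbons carry a charge of -0.11 e on C3 at the transition state of path 2 and a charge of -0.23 e on C9. The alkene carbons of path 2 carry a charge of -0.14 e on C4 and a charge of -0.02 e on C6.

One last comparison remains. The barrier in electronic energy above the separated molecules at B3LYP-D3(BJ)/def2-SVP in the gas phase on path 2, 8.8 kcal/mol, is higher than that on path 1, 6.5 kcal/mol.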